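Student: Which groups sit on the reacting atoms of this step, and which bonds change between the two sides?

Tutor: Let us read the drawing, atom by atom: `CC(=O)[N-:2][N+:3](C)=[CH2:6].CN(C)C(=O)[C:9]#[CH:8]>>CC(=O)[N:2]1[N:3](C)[CH2:6][C:9](C(=O)N(C)C)=[CH:8]1`. As drawn, from left to right, this step is a 1,3-dipolar cycloaddition of an azomethine imine to an alkyne. The azomethine imine, `[CH2:6]=[N+:3](C)[N-:2]C(C)=O`, offers three atoms in a row, N2, N3 and C6. N2 bears an acetyl group and a formal negative charge. N3 bears a methyl group and a formal positive charge. C6 is a methylene end, joined to N3 by a double bond. The alkyne, `[CH:8]#[C:9]C(=O)N(C)C`, has a triple bond between C9 and C8. C9 bears the dimethylamide group, attached through its carbonyl carbon, and C8 bears one hydrogen.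

On the product side stands a single molecule, `CC(=O)[N:2]1[CH:8]=[C:9](C(=O)N(C)C)[CH2:6][N:3]1C`. It holds a five-membered ring. Two bonds are new: C6-C9 forms between the methylene carbon and the carbon with the dimethylamide group, and N2-C8 forms between the acetyl-bearing nitrogen and the carbon with the hydrogen. C6-N3 drops to a single bond, and C9-C8 drops to a double bond, which now stands in the ring. No bond breaks outright. Both nitrogens are neutral on the product side, with the formal charges of N2 and N3 gone.

The two reaction energies told here are taken between the separate, relaxed molecules of the two sides, as the product side's energy less the reactant side's; everything here is at B3LYP-D3(BJ)/def2-SVP in the gas phase, the geometries and harmonic frequencies too; the class is one in which two molecules become one. In electronic energy the reaction energy is -68.5 kcal/mol, with zero-point energy -63.8 kcal/mol: this step's correction comes to +4.7 kcal/mol. The correction is a change in zero-point energy, the energy that every vibration keeps even at absolute zero: where two molecules join, part of their translation and rotation turns into new vibrations, which add to the product side's zero-point energy. For the 22,029 computed steps of whatever class in which two molecules become one, the largest with 28 non-hydrogen atoms, +4.5 kcal/mol is the median correction, and from +3.4 kcal/mol to +5.6 kcal/mol lie four in five; for a similar step of a class not counted here: add 4.5 kcal/mol to its electronic reaction energy; margin 1.1 kcal/mol. That margin comes from the classes counted, most of them cycloadditions, and holds less often outside them. For the 137 steps counted in this class alone the correction has a median of +4.4 kcal/mol and spans +4.0 kcal/mol to +4.7 kcal/mol in four cases of five; the step told here stands at the upper end of that range. The reaction energy with zero-point energy of a further step of this class is estimated by its electronic reaction energy plus 4.4 kcal/mol, the margin being 0.4 kcal/mol (how far that range reaches from its median); the margins told here describe the correction's spread, not the reaction energy's accuracy. Worked on this step, the rule by the count of molecules gives -64.0 kcal/mol; computed: -63.8 kcal/mol; 0.2 kcal/mol apart, inside the count's margin of 1.1 kcal/mol. With the class known, -68.5 kcal/mol plus 4.4 kcal/mol comes to -64.1 kcal/mol, which leaves 0.3 kcal/mol to the computed -63.8 kcal/mol, inside the class's margin of 0.4 kcal/mol; on this step the rule by the count of molecules is the closer of the two.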